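Bonds to break in `CO[C:3]1(OC)[O:6][O:9][O:1][CH2:2]1>>[O+:1]([O-:9])=[CH2:2].CO[C:3](OC)=[O:6]`: C2-C3 and O9-O6, with none marked to form. As drawn, from left to right, this step is a cycloreversion of a primary ozonide to a carbonyl oxide and a carbonyl compound.

The reactant `CO[C:3]1(OC)[CH2:2][O:1][O:9][O:6]1` is a five-membered ring of two carbons and three oxygens, with O6, O9 and O1 in an unbroken chain between C3 and C2. C3 carries two methoxy groups, and C2 is a methylene carbon with two hydrogens. Cutting the two bonds gives two fragments: C2, O1 and O9 in one, C3 and O6 in the other. In `[CH2:2]=[O+:1][O-:9]`, C2-O1 rises to a double bond; O1 carries a formal positive charge and the terminal O9 a formal negative one. In dimethyl carbonate, `CO[C:3](=[O:6])OC`, O6-C3 rises to a double bond, and C3 bears O6 and both methoxy groups.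

A solvent model enters by single points alone, on the geometries optimised in the gas phase; every barrier is taken from the reactant at its lowest located minimum; the barriers told here are electronic energies, all at B3LYP-D3(BJ)/def2-SVP. This step's barrier is 14.5 kcal/mol in the gas phase and 13.6 kcal/mol in a conductor-like polarizable continuum model of toluene: the change of medium shifts the barrier by -0.9 kcal/mol. In the class as counted, 32 steps, the same change of medium shifts the barrier by -1.6 kcal/mol in the median, and by -1.8 kcal/mol to -1.2 kcal/mol in eight of ten; this step belongs to those counted and lies above that span. For a further step that belongs to this class, the class's rule gives that step's barrier in the conductor-like model of toluene as the one in the gas phase less 1.6 kcal/mol, in most cases within 0.4 kcal/mol, the farthest that the span runs from its median; the margin speaks of the shift alone and leaves open whether the continuum model is right. For the step at hand, 14.5 kcal/mol less 1.6 kcal/mol gives 12.9 kcal/mol, beside 13.6 kcal/mol computed in the conductor-like model of toluene, so that 0.7 kcal/mol lies between the two, outside the margin; the barrier in the gas phase, left as it is, lies 0.9 kcal/mol from the value computed in the conductor-like model of toluene.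

How often such an estimate holds was counted on some computed cases of the class; for further cases it may hold less often.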